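The forecaster could see the structures, the bonds that change, the level of theory and the medium; it could see no number of the calculation. The step as drawn is `CC/[C:7](=[N:2]\COC(C)=O)[N:5](C)[C:8](C)=O>>CC/[C:7]([N:2](COC(C)=O)[C:8](C)=O)=[N:5]\C`.

The step drawn here, read from left to right, is a 1,3-shift of an acyl group between the two nitrogens of an amidine.

What do the structures show? C8 is the carbonyl carbon of an acetyl group on N5, and N5 also bears a methyl group. N5 is joined to C7, which bears an ethyl group and a double bond to N2. N2 carries the acetoxymethyl group. On the way to the product, C8-N2 forms and C8-N5 breaks; C7-N2 drops to a single bond and N5-C7 rises to a double bond.

What should the passage of C8 from one nitrogen to the other look like? The forecaster pictured the lone pair of N2 capturing C8 and N5 being released in one cyclic event. It reasoned that C8 would pass through a nearly tetrahedral geometry and that both nitrogens would stay partly pyramidalized. The forecaster reasoned from this cyclic passage toward a figure for the barrier.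

Where should the transition state lie? The forecaster thought that N5 would be a reasonably good leaving nitrogen, while N2 should be a somewhat weaker nucleophile. From this balance it expected a central transition state. The forecaster guessed a distance for each bond at the transition state, with C8-N2 slightly shorter than C8-N5.

How high is the climb? Unless something else is named, barriers are counted from the reactant at its lowest located minimum and given in electronic energy, in the gas phase, at ωB97M-V/def2-TZVP//B3LYP-D3(BJ)/def2-SVP. The calculation arrives at a barrier that comes to 28.4 kcal/mol in electronic energy above the reactant at its lowest located minimum at ωB97M-V/def2-TZVP//B3LYP-D3(BJ)/def2-SVP in the gas phase. The blind forecast of 30.0 kcal/mol for the barrier in electronic energy above the reactant at its lowest located minimum at ωB97M-V/def2-TZVP//B3LYP-D3(BJ)/def2-SVP in the gas phase turned out 1.6 kcal/mol too high, which counts as a hit. The step as a whole comes with a reaction energy of 0.0 kcal/mol in electronic energy between the reactant and the product, each at its lowest located minimum at ωB97M-V/def2-TZVP//B3LYP-D3(BJ)/def2-SVP in the gas phase.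

And the two distances to C8? The optimised saddle point has a single imaginary frequency of 256i cm-1. The new bond ends the path with a C8-N2 distance of 1.40 Å at the product end of the path, and the saddle point itself has a C8-N2 distance of 1.73 Å at the transition state. The forecast of 1.88 Å for C8-N2 turned out 0.15 Å too long, which counts as a hit. On the N5 side the path opens with a C8-N5 distance of 1.41 Å at the reactant end of the path, and the saddle point has a C8-N5 distance of 1.70 Å at the transition state. The forecast of 1.93 Å for C8-N5 turned out 0.23 Å too long.

Now the electrons. By bond order is meant the Wiberg bond order in the IAO basis, by charge the IAO charge, at B3LYP-D3(BJ)/def2-SVP. On C8 the calculation shows a charge of 0.43 e on C8 at the reactant end of the path and then a charge of 0.45 e on C8 at the transition state. N2 goes from a charge of -0.35 e on N2 at the reactant end of the path to a charge of -0.30 e on N2 at the transition state. N5 stands at a charge of -0.18 e on N5 at the reactant end of the path and then a charge of -0.20 e on N5 at the transition state.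

What remains of the bonds at the saddle point? The two bonds to C8 show a bond order of 0.59 for C8-N2 and a bond order of 0.60 for C8-N5. Within the amidine core there are a bond order of 1.50 for N5-C7 and a bond order of 1.31 for C7-N2.

Where on the path does that place the saddle point? C8-N2 has made 52% of its change in bond order, and C8-N5 has made 46% of its change in bond order. On average the two forming and breaking bonds stand at 49% of their change in bond order, with a synchronicity of 0.93 at the transition state. The blind forecast that the transition state would be central holds: the saddle point is central.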